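What do the structures settle before any energy is known? The reaction is drawn as `c1csc([C:4]#[N+:5][O-:6])c1.C/[CH:1]=[CH:2]\Br>>C[C@H:1]1[O:6][N:5]=[C:4](c2cccs2)[C@H:2]1Br`. C4 carries a thiophene ring and a triple bond to N5; N5 bears a formal positive charge, and O6 beside it a formal negative one. In the other molecule a double bond joins C1 and C2, with a methyl group on C1 and a bromine atom on C2. As drawn, from left to right, this step is a 1,3-dipolar cycloaddition of a nitrile oxide to an alkene. Two bonds form: C4-C2 and O6-C1. C2-C1 drops to a single bond, and C4-N5 to a double bond. The product carries a five-membered ring. That ring holds O6, N5, C4, C2 and C1, and the thiophene ring, the methyl group and the bromine atom all stay attached where they were.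

So far this is bookkeeping. What has to be known next is a height, and a height needs a reference. How high is the saddle point between these two ends? Above what is that height counted? Does it stay the same when another level of theory is applied to the same structures?

Every energy needs its terms fixed: what follows is electronic energy at ωB97M-V/def2-TZVP on geometries from B3LYP-D3(BJ)/def2-SVP in the gas phase, with each barrier counted from the separated molecules, wherever nothing else is named. On those terms the step faces a 13.9 kcal/mol barrier at ωB97M-V/def2-TZVP//B3LYP-D3(BJ)/def2-SVP in the gas phase, in electronic energy, above the separated molecules.

Yet the separated molecules are one possible zero. The two partners also form a complex, a minimum at the reactant end of the path, and that minimum is a starting point of its own. Taken from there, the calculation has a 19.4 kcal/mol barrier at ωB97M-V/def2-TZVP//B3LYP-D3(BJ)/def2-SVP in the gas phase, in electronic energy, above the complex of the two partners. How far apart do the two zeros lie at the level of the geometries? Counted from the complex of the two partners the barrier in electronic energy at B3LYP-D3(BJ)/def2-SVP in the gas phase is 7.0 kcal/mol higher than counted from the separated molecules. The depth of the complex is no sharp number here: in a double-zeta basis close partners borrow each other's basis functions, and that lowers both the complex and the transition state by a few kcal/mol against the separated molecules.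

That leaves the level of theory. A sceptic holds the structures still and changes only the method that scores them. What then becomes of the height? With the saddle point and the minima on both sides kept as optimised at B3LYP-D3(BJ)/def2-SVP, the barrier in electronic energy above the separated molecules in the gas phase comes to 10.2 kcal/mol at B3LYP-D3(BJ)/def2-SVP, 12.7 kcal/mol at PBE0-D3(BJ)/def2-TZVP, 14.6 kcal/mol at ωB97X-D/def2-SVP, 17.3 kcal/mol at ωB97X-D/def2-TZVP and 13.9 kcal/mol at ωB97M-V/def2-TZVP.

Each of those figures deserves a check against the level that produced the geometries. What does the first change amount to? From B3LYP-D3(BJ)/def2-SVP to PBE0-D3(BJ)/def2-TZVP//B3LYP-D3(BJ)/def2-SVP the barrier, counted from the separated molecules, rises by 2.5 kcal/mol; both barriers are in electronic energy in the gas phase. And the next? From B3LYP-D3(BJ)/def2-SVP to ωB97X-D/def2-SVP//B3LYP-D3(BJ)/def2-SVP the barrier, counted from the separated molecules, rises by 4.4 kcal/mol; both barriers are in electronic energy in the gas phase. And the last? From B3LYP-D3(BJ)/def2-SVP to ωB97X-D/def2-TZVP//B3LYP-D3(BJ)/def2-SVP the barrier, counted from the separated molecules, rises by 7.1 kcal/mol; both barriers are in electronic energy in the gas phase.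

One question remains: where does the step lead? The path has a -37.7 kcal/mol reaction energy at B3LYP-D3(BJ)/def2-SVP in the gas phase, in electronic energy, between the minima at the two ends of the path. The step shows a -46.0 kcal/mol reaction energy at ωB97M-V/def2-TZVP//B3LYP-D3(BJ)/def2-SVP in the gas phase, in electronic energy, between the minima at the two ends of the path.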